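What could the forecaster see, and what stayed hidden from it? It had the drawn structures, the labelled atoms and the bonds that change, and it had none of the calculated numbers. The reaction as drawn is `Cc1n(/c(sc1C(C)C)=N/S(=O)(c1c[c:5](ccc1C#N)[Cl:4])=O)C.c1c[c:9](ccc1F)[O-:3]>>c1cc(cc[c:9]1[O:3][c:5]1cc(c(C#N)cc1)S(=O)(/N=c1\sc(C(C)C)c(C)n1C)=O)F.[Cl-:4]`. What happens here is an attack by an anionic nucleophile at a halogen-bearing aromatic carbon. In the substrate Cl4 sits on the ring carbon C5. In the product C5-O3 is a new bond and C5-Cl4 is lost, and chloride stands alone.

What has to be known first is how hard this step is. The forecaster reasoned that the cyano group para to C5 could take up the negative charge in the ring. It reasoned that the sulfonyl group meta to C5 would help mainly through induction. The forecaster judged the ring moderately activated. It thought the phenoxide a fairly modest nucleophile. In the gas phase the anion should sit bound against the polarised ring hydrogens and the sulfonyl region. Much of that binding would have to be given up to reach C5, and that should raise the barrier. The forecaster inferred one figure for the barrier from these points.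

What should the two changing bonds look like? The forecaster pictured a transition state close to an adduct. It reasoned that forming the carbon-oxygen bond would be costly for the ring, while chloride should depart readily. It expected C5-O3 to be well formed but long. It expected C5-Cl4 to be stretched, since the chlorine would begin to leave as charge gathered on it.

Before any number is trusted, what kind of calculation stands behind it? The energies and structures were produced by OrbMol v2 (a neural network potential). The zero is the complex of both partners, in gas-phase free energy (low modes after Grimme, 1 atm and 298 K).

How high is the climb? The computation returns a 19.1 kcal/mol barrier. The blind forecast of 18.0 kcal/mol for the barrier turned out 1.1 kcal/mol too low. Only one starting conformer and arrangement of the partners was followed.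

And what lies on the product side? This step carries a reaction energy that comes to -22.5 kcal/mol from the first minimum to the last, where the products remain together as one complex.

How far have the bonds changed at the transition state? Charges and Wiberg bond orders were taken from GFN2-xTB. Around C5 the optimised structure has a C5-O3 bond order of 0.52 at the transition state and a C5-Cl4 bond order of 0.90. For the bond on the phenoxide side there is a C9-O3 bond order of 1.16.

The lengths come next. The product carries C5-O3 at 1.36 Å at the end of the path, and the saddle point has C5-O3 at 1.73 Å in the transition structure. The forecast of 1.85 Å for C5-O3 turned out 0.12 Å too long.

What of the bond to chlorine? The reactant carries a C5-Cl4 distance of 1.74 Å at the start of the path, and the saddle point has C5-Cl4 at 1.80 Å in the transition state. The guess of 2.03 Å for C5-Cl4 was 0.23 Å too long. The potential mimics ωB97M-V/def2-TZVPD. To agree with DFT on like steps, the energy of the saddle point was lowered by three tenths of a kcal/mol.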